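Which bonds have to be made and broken in `O=[C:5]([N:4]=[N+:1]=[N-:7])[C:8]1(C2OCCO2)CCC1>>[N:7]#[N:1].O=[C:5]=[N:4][C:8]1(C2OCCO2)CCC1`?

C8-N4 is the new bond, and C8-C5 and N4-N1 are the two that break. The step drawn here, read from left to right, is a Curtius rearrangement.

Let us take the left side atom by atom. The one reactant, `[N-:7]=[N+:1]=[N:4][C:5](=O)[C:8]1(C2OCCO2)CCC1`, is an acyl azide: C5 bears a doubly bonded oxygen, a single bond to N4 and a single bond to C8. The azide chain is N4, N1, N7, with a formal positive charge on N1 and a formal negative charge on N7. C8 is a member of a four-membered carbon ring, and it also carries a dioxolane ring, five-membered with two oxygens, joined through the carbon that stands between those oxygens.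

The right side holds two molecules. One is dinitrogen, made of N1 and N7, where N1-N7 rises to a triple bond and neither atom bears a formal charge. The other is the isocyanate, in which C5-N4 rises to a double bond, so that C5 has a double bond on each side, one to its oxygen and one to N4. C8 passes from C5 to N4, and N4 is now the atom that links the ring carbon to the isocyanate group.

By reaction energy is meant the difference between the separate, relaxed molecules of the two sides; electronic energies in the gas phase are used throughout; the two levels differ in how the energy is computed, not in the structures: the geometries are those of B3LYP-D3(BJ)/def2-SVP. This step's reaction energy is -51.9 kcal/mol at B3LYP/def2-SVP and -48.7 kcal/mol at B3LYP-D3(BJ)/def2-SVP; that is a shift of +3.2 kcal/mol. Within the class, over 224 counted steps, the median shift is +3.2 kcal/mol and eight of ten fall between +2.4 kcal/mol and +3.8 kcal/mol; among those counted, this step lies inside that span. Given a further step of the class, the class's rule gives that step's reaction energy at B3LYP-D3(BJ)/def2-SVP as the one at B3LYP/def2-SVP plus 3.2 kcal/mol, usually to within 0.8 kcal/mol (how far that span reaches from its median); that margin is on the change of level alone. Worked on this step, -51.9 kcal/mol plus 3.2 kcal/mol makes -48.7 kcal/mol: the value at B3LYP-D3(BJ)/def2-SVP, to the tenth.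

How often such an estimate holds was counted on some computed cases of the class; for further cases it may hold less often.

With the geometries unchanged, a better level, ωB97M-V/def2-TZVP, gives this step a reaction energy of -58.1 kcal/mol.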